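`C/[CH:6]=[CH:3]/[CH2:2][B-:7](F)(F)[N+:4](CC#N)=[CH2:9]`

On boron B7 of the adduct sit two fluorines and an alkenyl chain, joined through its methylene carbon C2, and bonded to boron stands the nitrogen N4, which bears a cyanomethyl group and the terminal methylene C9: `C/[CH:6]=[CH:3]/[CH2:2][B-:7](F)(F)[N+:4](CC#N)=[CH2:9]>>C[C@H:6]([CH2:9][N:4](CC#N)[B:7](F)F)[CH:3]=[CH2:2]`. As drawn, from left to right, this step is a transfer of the allyl group from boron to the imine carbon within the adduct of an allylborane with an imine, over a ring of six, giving an aminoborane. The C6-C3 double bond of the chain is drawn trans, with a methyl group on C6 and the methylene C2 on C3; B7 carries a formal negative charge and N4 a formal positive one. The bond C6-C9 forms between the methyl-bearing alkene carbon and the methylene carbon on nitrogen, and C2-B7 breaks. C6-C3 drops to a single bond, C3-C2 rises to a double bond, and N4-C9 drops to a single bond. At the saddle point the reacting atoms form a ring of six in a chair. In the product C6 is a stereocentre bearing the methyl group, a vinyl group made of C3 and C2, and the methylene C9, while N4 is a neutral nitrogen joined to C9 and to B7, which is neutral as well and bears its two fluorines. Both barriers are electronic energies in the gas phase, counted from the reactant at its lowest located minimum, on geometries from B3LYP-D3(BJ)/def2-SVP. Between B3LYP/def2-SVP and B3LYP-D3(BJ)/def2-SVP this step's barrier moves by -2.6 kcal/mol: from 5.6 kcal/mol to 3.0 kcal/mol. The 192 steps of its class computed alike show -1.5 kcal/mol in the median for that change, eight of ten between -2.7 kcal/mol and -0.6 kcal/mol: this step lies inside that span. For a next step computed alike, put the B3LYP-D3(BJ)/def2-SVP barrier at the B3LYP/def2-SVP barrier plus the class's median, allowance 1.2 kcal/mol: in the class itself that held for eight of ten or more of the steps. If nothing is added, this step's barrier at B3LYP/def2-SVP is 2.6 kcal/mol off the one at B3LYP-D3(BJ)/def2-SVP; the sum with the median, 4.1 kcal/mol, is 1.1 kcal/mol off, within the allowance. This step is one of the 192 steps counted.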